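Notes to self on the fragmentation of `C#[C:9][CH:6](N)[CH2:1][CH:4]=[O:5]`. Bonds made and broken: C9-H4 forms; C4-H4, C6-C9 and C1-C4 break. With the labels in place the starting material is `C#[C:9][CH:6](N)[CH2:1][CH:4]=[O:5]`, and the whole step is `C#[C:9][CH:6](N)[CH2:1][CH:4]=[O:5]>>[O+:5]#[C-:4].N[CH:6]=[CH2:1].C#[CH:9]`.

Reading this off the drawing: C6 carries the amino group, the ethynyl group through C9, and the methylene C1. C1 leads on to the aldehyde carbon C4, which holds H4 and O5. The aldehyde hydrogen H4 leaves C4 and ends up on the alkyne carbon C9. C9 in turn lets go of C6, so the ethynyl group departs as `C#C`. C4, cut off from both H4 and C1, keeps only O5 and leaves as `[C-]#[O+]`, with C4-O5 rising to a triple bond. What remains is C6 and C1 with the amino group still on C6; C6-C1 rises to a double bond, and that fragment is `C=CN`. One molecule goes in, three come out.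

At the saddle point five of the six named atoms form a ring, and one of the changing bonds lies outside that ring.

The saddle point and the minima on both sides of it were optimised at B3LYP-D3(BJ)/def2-SVP; the other levels are single points on those structures. Questions to keep open while reading on: how high is the barrier for cutting three bonds in the same step? And what does each of the other levels make of this same saddle point?

Convention for the energies: barriers are counted from the minimum at the reactant end of the path; unless something else is named they are given in electronic energy, in the gas phase, at B3LYP-D3(BJ)/def2-SVP.

For the barrier, keeping the structures of the saddle point and of the minima on both sides as B3LYP-D3(BJ)/def2-SVP gave them, the barrier in electronic energy above the minimum at the reactant end of the path in the gas phase is 63.5 kcal/mol at B3LYP-D3(BJ)/def2-SVP, 63.6 kcal/mol at B3LYP/def2-SVP and 70.7 kcal/mol at M06-2X/def2-TZVP.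

Next the reaction energies, in the same order of levels. The geometry's own level yields a reaction energy of 22.8 kcal/mol in electronic energy between the minima at the two ends of the path at B3LYP-D3(BJ)/def2-SVP in the gas phase. The single point with the same basis set comes to a reaction energy of 20.5 kcal/mol in electronic energy between the minima at the two ends of the path at B3LYP/def2-SVP//B3LYP-D3(BJ)/def2-SVP in the gas phase. The third level has a reaction energy of 19.2 kcal/mol in electronic energy between the minima at the two ends of the path at M06-2X/def2-TZVP//B3LYP-D3(BJ)/def2-SVP in the gas phase.

Now the shifts in the barrier against the geometry's own level. For the second level, going from B3LYP-D3(BJ)/def2-SVP to B3LYP/def2-SVP//B3LYP-D3(BJ)/def2-SVP, in electronic energy in the gas phase, moves the barrier, counted from the minimum at the reactant end of the path, by 0.1 kcal/mol, which counts as about the same. For the third level, going from B3LYP-D3(BJ)/def2-SVP to M06-2X/def2-TZVP//B3LYP-D3(BJ)/def2-SVP, in electronic energy in the gas phase, raises the barrier, counted from the minimum at the reactant end of the path, by 7.2 kcal/mol.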